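Student: How close can a forecast made from the drawing alone come to a computed reaction barrier?

Tutor: The forecaster in our case could see the structures, the bonds that change, the level of theory, the medium and the question asked; it could see no number of the calculation. This is what lay before it: `COc1ccc(-[c:7]2[n:9][n:1](C3CC3)[c:5](=O)[o:8]2)cc1>>COc1ccc([C:7]#[N+:9][N-:1]C2CC2)cc1.O=[C:5]=[O:8]`. The step drawn here, read from left to right, is a loss of carbon dioxide from a 1,3,4-oxadiazol-2(3H)-one to a nitrile imine.

Read the left side atom by atom. The five-membered ring runs C7, N9, N1, C5, O8 and back to C7. C7 carries the para-methoxyphenyl group, N1 carries a cyclopropyl ring, and C5 carries an oxygen outside the ring. Two ring bonds must break, C7-O8 and N1-C5, and the drawing shows no bond forming. On the right side, C7 and N9 share a triple bond, N9 and N1 hold the formal plus and minus charges, and C5 and O8 have left as part of carbon dioxide.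

Now follow the reasoning from those structures. The forecaster reasoned that the split would be demanding because the ring would lose its delocalization and a high-energy dipole would appear. It reasoned that the aryl group would ease the climb somewhat but would leave the intrinsic cost in place. The forecaster concluded that the transition state should lie late on the path, with both bonds stretched.

Next came the question of how the two bonds would compare. The forecaster reasoned that breaking C7-O8 would put positive character on C7, where the para-methoxyphenyl group and the lone pair on N9 should stabilize it. The departing oxygen should spread its negative charge over the forming carbon dioxide. The forecaster judged that breaking N1-C5 would leave charge on N1 with less stabilization. C7-O8 should therefore be the more stretched bond, and N1-C5 should remain within bonding range.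

That is all the drawing offered, so let us turn to the calculation and begin with the energy. Here the level is ωB97M-V/def2-TZVP//B3LYP-D3(BJ)/def2-SVP in the gas phase, energies are told in electronic energy and a barrier is measured from the minimum at the reactant end of the path, save where something else is named. For the climb from the ring to the top of the path, the calculation gives a barrier of 59.2 kcal/mol above the minimum at the reactant end of the path, in electronic energy at ωB97M-V/def2-TZVP//B3LYP-D3(BJ)/def2-SVP in the gas phase. The blind forecast of 37.0 kcal/mol for the barrier in electronic energy above the minimum at the reactant end of the path at ωB97M-V/def2-TZVP//B3LYP-D3(BJ)/def2-SVP in the gas phase proved 22.2 kcal/mol too low. For the step as a whole, the computed figure is a reaction energy of 47.3 kcal/mol between the minima at the two ends of the path, in electronic energy at ωB97M-V/def2-TZVP//B3LYP-D3(BJ)/def2-SVP in the gas phase.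

Let us go one bond at a time. The optimised ring has a C7-O8 distance of 1.36 Å at the reactant end of the path. Then comes a C7-O8 distance of 2.52 Å at the transition state. The forecast of 2.10 Å for C7-O8 proved 0.42 Å too short. The other breaking bond starts from an N1-C5 distance of 1.37 Å at the reactant end of the path. Next comes an N1-C5 distance of 1.67 Å at the transition state. The forecast of 1.78 Å for N1-C5 proved 0.11 Å too long, which counts as a hit.

Lengths are one way to read the structure, and electrons give us another. By bond order is meant the Wiberg bond order in the IAO basis, by charge the IAO charge, at B3LYP-D3(BJ)/def2-SVP. Two atoms of the departing carbon dioxide are worth reading along the path. The calculation takes us from C5 with a charge of 0.53 e at the reactant end of the path to C5 with a charge of 0.57 e at the transition state. In the same way we go from O8 with a charge of -0.31 e at the reactant end of the path to O8 with a charge of -0.53 e at the transition state.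

Now look at the bonds themselves at the top of the path. The two breaking bonds show a C7-O8 bond order of 0.09 and an N1-C5 bond order of 0.61. Around the ring we find a C7-N9 bond order of 2.18, a C5-O8 bond order of 1.60 and an N9-N1 bond order of 1.26. At the transition state, N1-C5 is less advanced than C7-O8.

How far has each bond come? C7-O8 has made 92% of its change in bond order at the transition state, and N1-C5 has made 48% of its change in bond order. On average the two breaking bonds stand at 70% of their change in bond order, and the computed structure has a synchronicity of 0.69 at the transition state. As for where the top of the path stands, the blind forecast that the transition state would be late holds: the saddle point is late.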